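A: The forecaster could see the drawn structures, the list of bonds that change, the level and the medium. It could see no number of the calculation. The reaction is `[H]/N=[C:7](\C)[NH:5][CH:4](C)[NH2:3]>>[H]/[N:5]=[CH:4]\C.[H]/N=[C:7](\C)[NH2:3]`.

B: Read me the structures before anything else.

A: In the reactant `[H]/N=[C:7](\C)[NH:5][CH:4](C)[NH2:3]`, C7 bears a methyl group, an imino nitrogen and N5. N5 is bonded to C4, and C4 bears a methyl group and the amino nitrogen N3. On the product side there are two molecules, `[H]/[N:5]=[CH:4]\C` and `[H]/N=[C:7](\C)[NH2:3]`.

B: So which bonds must change?

A: C7-N3 forms. C7-N5 breaks, and N3-C4 breaks. C4-N5 rises to a double bond. No hydrogen changes its partner between the two drawings, and the reacting atoms N3, C4, N5 and C7 form a ring of four atoms at the transition state.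

B: How did the forecaster reason toward a barrier?

A: The forecaster reasoned that a four-membered transition state would be costly because forming and breaking bonds could not align well. It thought the amidine conjugation would be partly given up as C7 took on a tetrahedral look. Against that, the forecaster judged C7 a reasonably good electrophile and N3 a good nucleophile. It reasoned that the lone pair on N5 should help push N3 off C4, so the barrier was expected below that of an all-carbon four-centre exchange.

B: And the geometry?

A: The forecaster expected attack of N3 on C7 to be further along than the cleavage of the bond from N3 to C4. The forming bond should therefore look like a stretched single bond, and the breaking bond was expected to be already well extended. The forecaster assumed the products would lie close in energy to the reactant, so it guessed a central transition state.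

B: What does the saddle point look like in the calculation?

A: The calculation gives C7-N3 at 1.55 Å and C7-N5 at 1.93 Å and N3-C4 at 1.60 Å at the transition state.

B: And how far has each bond come? Say what the measure is.

A: For that, the bond orders are of Wiberg's kind, in the IAO basis and the charges are IAO charges, at B3LYP-D3(BJ)/def2-SVP on the data set's geometries. By that measure the calculation gives a C7-N3 bond order of 0.82 at the transition state, a C7-N5 bond order of 0.44 and an N3-C4 bond order of 0.77. On the shares of change: C7-N3 has made 70% of its change in bond order, C7-N5 has made 61% of its change in bond order, and N3-C4 has made 23% of its change in bond order.

B: And for the fourth bond of the ring?

A: There the calculation gives a C4-N5 bond order of 1.15. Averaged, the three forming and breaking bonds have made 51% of their change in bond order on average.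

B: Now the energies. State the convention.

A: For what comes next, the level is B3LYP-D3/TZVP in the gas phase and the energies are given in electronic energy, unless something else is named; a barrier is counted from the reactant as the data set optimised it on its own. The energies are the RGD1 data set's own, at B3LYP-D3/TZVP; the set assigned the saddle point to this reaction with a trained classifier and reports no path followed from it at a DFT level; bond orders and charges are ours, at B3LYP-D3(BJ)/def2-SVP on the data set's geometries. The calculation gives a barrier of 65.0 kcal/mol in electronic energy at B3LYP-D3/TZVP in the gas phase (above the reactant as the data set optimised it on its own).

B: How do the two sides compare?

A: The calculation gives a reaction energy of 15.8 kcal/mol in electronic energy at B3LYP-D3/TZVP in the gas phase (between the molecules of the two sides, each as the data set optimised it on its own). For the back reaction it gives a reverse barrier of 49.2 kcal/mol in electronic energy at B3LYP-D3/TZVP in the gas phase (above the separate products, each as the data set optimised it on its own). At this level the separate products lie higher in energy, relative to the reactant, than the forecaster assumed.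

B: Then the verdicts, item by item. The height?

A: On the height: the blind forecast of 38.0 kcal/mol for the barrier in electronic energy at B3LYP-D3/TZVP in the gas phase (above the reactant as the data set optimised it on its own) came out 27.0 kcal/mol too low.

B: The new bond?

A: On the forming bond: the blind forecast of 1.72 Å for C7-N3 at the transition state came out 0.17 Å too long.

B: The bond at the aminal carbon?

A: On that breaking bond: the forecast of 2.05 Å for N3-C4 came out 0.45 Å too long.

B: And the place of the saddle point between the two sides?

A: On that, the blind forecast that the transition state would be central holds: the saddle point is central.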